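Which bonds change in the step `O=[c:9]1[o:4][n:3][c:7](-[c:8]2ccc(-c3ccc(Br)cc3)nc2)[o:6]1>>O=[C:9]=[O:4].Brc1ccc(-c2cc[c:8]([N:3]=[C:7]=[O:6])cn2)cc1`, what is each molecule on its two sides, and where does this step stand within its class?

One bond has to be made, C8-N3, and three have to be broken: C8-C7, N3-O4 and C9-O6. The step drawn here, read from left to right, is a loss of carbon dioxide from a dioxazolone to an isocyanate (the Lossen type).

The reactant is built on a five-membered ring of two carbons, two oxygens and one nitrogen. Going round that ring, the atoms are C9, O4, N3, C7 and O6, and O6 is bonded back to C9. C9 is a carbonyl carbon: beside the ring oxygens O4 and O6 it carries a third oxygen outside the ring. N3 has only two neighbours, O4 on one side and C7 on the other, with a double bond to C7 and no hydrogen. C7 carries the one substituent of the ring, through C8. C8 is a carbon of a six-membered pyridine ring and bears no hydrogen. One ring carbon with a hydrogen separates C8 from the pyridine nitrogen. On the other side of that nitrogen stands the ring carbon that bears a para-bromophenyl group.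

The product side holds two molecules. One is carbon dioxide, with C9 between O4 and the former carbonyl oxygen; O4-C9 rises to a double bond. The other is the isocyanate, in which N3 stands on the pyridine carbon C8 and C7 lies between N3 and O6; C7-O6 rises to a double bond.

One set of geometries, optimised at B3LYP-D3(BJ)/def2-SVP, serves both levels; the energies are electronic, in the gas phase; each reaction energy is taken between the separate, relaxed molecules of the two sides. This step's reaction energy is -45.1 kcal/mol at B3LYP/def2-SVP and -41.6 kcal/mol at B3LYP-D3(BJ)/def2-SVP: the reaction energy shifts by +3.5 kcal/mol. In this class, with 256 steps counted, shifts run from +3.2 kcal/mol to +4.2 kcal/mol in eight cases of ten, with a median of +3.5 kcal/mol; among those counted, this step lies inside that span. On a further step of the class, the reaction energy at B3LYP-D3(BJ)/def2-SVP is estimated as the one at B3LYP/def2-SVP plus 3.5 kcal/mol, give or take 0.7 kcal/mol (how far the span above reaches from its median); that margin is on the change of level alone. Worked on this step, -45.1 kcal/mol plus 3.5 kcal/mol makes -41.6 kcal/mol: the value at B3LYP-D3(BJ)/def2-SVP, to the tenth.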